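I start with the drawing: `CO[C:2](=[S:8])[O:6][c:9]1ccc(C(C)=O)cc1>>CO[C:2]([S:8][c:9]1ccc(C(C)=O)cc1)=[O:6]`. C2 carries a methoxy group, a double bond to S8 and a single bond to O6. O6 links C2 to C9, a ring carbon. Across the ring from C9 stands an acetyl group. Now I compare the two sides. C9-S8 forms and C9-O6 breaks. C2-S8 drops to a single bond and O6-C2 rises to a double bond. The ring itself stays intact, and so does the methoxy group. As drawn, from left to right, this step is a 1,3 shift of an aryl group from oxygen to sulfur in O-aryl thiono compounds.

I fix the structures next. The saddle point and the minima on both sides were optimised at B3LYP-D3(BJ)/def2-SVP. Every other level is a single point on those geometries. Two questions stay open for me. How high is the barrier at each level? And how far does each number differ from the one at the geometry's own level?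

Unless something else is named, barriers are counted from the reactant at its lowest located minimum and given in electronic energy, in the gas phase, at B3LYP-D3(BJ)/def2-SVP. I begin at the geometry's own level, and the calculation puts the saddle point at a barrier that comes to 41.8 kcal/mol above the reactant at its lowest located minimum, in electronic energy at B3LYP-D3(BJ)/def2-SVP in the gas phase. I keep the structures and change the basis set, and I note a barrier that comes to 39.5 kcal/mol above the reactant at its lowest located minimum, in electronic energy at B3LYP-D3(BJ)/def2-TZVP//B3LYP-D3(BJ)/def2-SVP in the gas phase. Now I change to a second functional on the original basis set, which brings a barrier that comes to 42.4 kcal/mol above the reactant at its lowest located minimum, in electronic energy at PBE0-D3(BJ)/def2-SVP//B3LYP-D3(BJ)/def2-SVP in the gas phase. A third functional, with a basis set of its own, brings a barrier that comes to 44.9 kcal/mol above the reactant at its lowest located minimum, in electronic energy at M06-2X/6-311+G(d,p)//B3LYP-D3(BJ)/def2-SVP in the gas phase.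

What about the other end of the path? I want the product against the reactant, level by level, in the same order. I begin with a reaction energy of -12.9 kcal/mol between the reactant and the product, each at its lowest located minimum, in electronic energy at B3LYP-D3(BJ)/def2-SVP in the gas phase. The change of basis set brings a reaction energy of -15.6 kcal/mol between the reactant and the product, each at its lowest located minimum, in electronic energy at B3LYP-D3(BJ)/def2-TZVP//B3LYP-D3(BJ)/def2-SVP in the gas phase. The second functional brings a reaction energy of -12.9 kcal/mol between the reactant and the product, each at its lowest located minimum, in electronic energy at PBE0-D3(BJ)/def2-SVP//B3LYP-D3(BJ)/def2-SVP in the gas phase. The third brings a reaction energy of -13.4 kcal/mol between the reactant and the product, each at its lowest located minimum, in electronic energy at M06-2X/6-311+G(d,p)//B3LYP-D3(BJ)/def2-SVP in the gas phase.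

Back to the barrier. I go through the shifts against the geometry's own level, one at a time, in the order I used above. For the change of basis set, in electronic energy in the gas phase, the change from B3LYP-D3(BJ)/def2-SVP to B3LYP-D3(BJ)/def2-TZVP//B3LYP-D3(BJ)/def2-SVP lowers the barrier, counted from the reactant at its lowest located minimum, by 2.3 kcal/mol. For the second functional, in electronic energy in the gas phase, the change from B3LYP-D3(BJ)/def2-SVP to PBE0-D3(BJ)/def2-SVP//B3LYP-D3(BJ)/def2-SVP moves the barrier, counted from the reactant at its lowest located minimum, by 0.6 kcal/mol: the two values count as about the same. For the third, in electronic energy in the gas phase, the change from B3LYP-D3(BJ)/def2-SVP to M06-2X/6-311+G(d,p)//B3LYP-D3(BJ)/def2-SVP raises the barrier, counted from the reactant at its lowest located minimum, by 3.1 kcal/mol.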